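In `C[C@@H:1]1[N:6]=[N:8][CH2:2][CH:7]=[C:9]1C1CC1>>C/[CH:1]=[C:9](\C1CC1)[CH:7]=[CH2:2].[N:6]#[N:8]`, C1 bears a methyl group and one hydrogen, its neighbour C9 bears a cyclopropyl group, C7 bears one hydrogen, and C2 bears two hydrogens.

As drawn, from left to right, this step is a retro-Diels-Alder loss of dinitrogen from a 3,6-dihydropyridazine to a diene.

What is the reactant? It is a six-membered ring of four carbons and two nitrogens, and the cyclopropyl group is a second, separate ring attached to it. Read around the larger ring, the atoms run C1, N6, N8, C2, C7, C9 and back to C1. The ring holds two double bonds, one between N6 and N8, the other between C7 and C9. C1 and C2 are its two saturated carbons, and each is bonded to one of the nitrogens. C1 is a stereocentre.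

Which bonds are lost? Two bonds break, C1-N6 and C2-N8. They are the only links between the two nitrogens and the carbon framework, and neither nitrogen bears any other group. Once both are cut, the ring is open and N6 and N8 stand apart from the carbons.

What becomes of the remaining bonds? C1-C9 rises to a double bond, C7-C2 rises to a double bond, and C9-C7 drops to a single bond. N8-N6 becomes a triple bond. No two atoms that are unbonded in the reactant are joined in the products.

What is new in the products? The diene `[CH2:2]=[CH:7]/[C:9](=[CH:1]/C)C1CC1` is an open chain of four carbons with a double bond at each end. C1 now bears its methyl group and hydrogen on a double-bonded carbon and is a stereocentre no longer, and C2 is a terminal methylene. As drawn, the methyl group on C1 stands cis to the cyclopropyl group on C9, and that three-membered ring is unchanged. Beside the diene stands dinitrogen, `N#N`.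

B3LYP-D3(BJ)/def2-SVP for energies, geometries and harmonic frequencies alike, an ideal gas at 298.15 K and 1 atm; in this class one molecule passes through the saddle point, and barriers count from the reactant at its lowest located minimum. From electronic to Gibbs free energy a barrier adds three changes: zero-point energy, thermal enthalpy, and entropy times minus the temperature. 9.8 kcal/mol in electronic energy, 7.5 kcal/mol in free energy: a correction of -2.3 kcal/mol. By itself the entropy term is -0.6 kcal/mol: on one molecule's way to the saddle point, translation and nearly all rotation stay as they were. In the 337 reactions counted for this class the median correction is -1.9 kcal/mol, four in five from -2.3 kcal/mol to -1.3 kcal/mol; here it lies at the lower end of that range. For a further reaction of the class: its electronic barrier less 1.9 kcal/mol, margin 0.6 kcal/mol: enough in at least four of five counted reactions. For this reaction the median correction gives 7.9 kcal/mol, the computed barrier 7.5 kcal/mol: a gap of 0.4 kcal/mol, inside the margin.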